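`COC(=O)c1cnc[c:9]([N:8]=[N+:6]=[N-:4])[n:7]1`

A: C9 carries the azide chain through N8, and N7 is its neighbour in the ring. The carbon on the other side of N7 bears the methyl ester group. The six-membered ring holds two nitrogens. The step as drawn is `COC(=O)c1cnc[c:9]([N:8]=[N+:6]=[N-:4])[n:7]1>>COC(=O)c1cnc[c:9]2[n:8][n:6][n:4][n:7]12`.

B: Which bond is new?

A: N7-N4 forms: the end nitrogen of the chain closes onto the ring nitrogen. N7, N4, N6, N8 and C9 then make a new ring that shares C9 and N7 with the old one.

A: As drawn, from left to right, this step is an azide-tetrazole ring closure.

B: Where do the geometries come from?

A: The saddle point and the minima on both sides were optimised at B3LYP-D3(BJ)/def2-SVP, and every other level is a single point on those geometries.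

B: How high is the barrier, then, and how far does the number differ from level to level? And where does the product stand against the reactant?

A: The setting, unless another is named: electronic energy, B3LYP-D3(BJ)/def2-SVP, the gas phase, with a barrier measured from the reactant at its lowest located minimum. Closing N7-N4 meets a barrier that comes to 21.9 kcal/mol in electronic energy above the reactant at its lowest located minimum at B3LYP-D3(BJ)/def2-SVP in the gas phase.

B: And the single points?

A: The first of them shows a barrier that comes to 18.6 kcal/mol in electronic energy above the reactant at its lowest located minimum at B3LYP-D3(BJ)/6-31G(d)//B3LYP-D3(BJ)/def2-SVP in the gas phase. The second carries a barrier that comes to 21.5 kcal/mol in electronic energy above the reactant at its lowest located minimum at B3LYP-D3(BJ)/def2-TZVP//B3LYP-D3(BJ)/def2-SVP in the gas phase.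

B: Now the next functional.

A: The ring closure there meets a barrier that comes to 21.9 kcal/mol in electronic energy above the reactant at its lowest located minimum at M06-2X/6-31G(d)//B3LYP-D3(BJ)/def2-SVP in the gas phase. The same saddle point then shows a barrier that comes to 24.5 kcal/mol in electronic energy above the reactant at its lowest located minimum at M06-2X/def2-TZVP//B3LYP-D3(BJ)/def2-SVP in the gas phase.

B: And the remaining level?

A: That single point has a barrier that comes to 22.2 kcal/mol in electronic energy above the reactant at its lowest located minimum at ωB97X-D/6-311+G(d,p)//B3LYP-D3(BJ)/def2-SVP in the gas phase.

B: Now the two ends of the step, in the same order.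

A: We start from a reaction energy that comes to 5.6 kcal/mol in electronic energy between the reactant and the product, each at its lowest located minimum at B3LYP-D3(BJ)/def2-SVP in the gas phase. The first single point carries a reaction energy that comes to 1.9 kcal/mol in electronic energy between the reactant and the product, each at its lowest located minimum at B3LYP-D3(BJ)/6-31G(d)//B3LYP-D3(BJ)/def2-SVP in the gas phase. The second shows a reaction energy that comes to 5.8 kcal/mol in electronic energy between the reactant and the product, each at its lowest located minimum at B3LYP-D3(BJ)/def2-TZVP//B3LYP-D3(BJ)/def2-SVP in the gas phase. Then comes a reaction energy that comes to -0.5 kcal/mol in electronic energy between the reactant and the product, each at its lowest located minimum at M06-2X/6-31G(d)//B3LYP-D3(BJ)/def2-SVP in the gas phase. Next stands a reaction energy that comes to 2.9 kcal/mol in electronic energy between the reactant and the product, each at its lowest located minimum at M06-2X/def2-TZVP//B3LYP-D3(BJ)/def2-SVP in the gas phase. The series closes with a reaction energy that comes to 1.8 kcal/mol in electronic energy between the reactant and the product, each at its lowest located minimum at ωB97X-D/6-311+G(d,p)//B3LYP-D3(BJ)/def2-SVP in the gas phase.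

B: Back to the barrier. Set each single point beside the level of the geometry: what is the shift, taking them in the same order?

A: With B3LYP-D3(BJ)/def2-SVP as the reference, B3LYP-D3(BJ)/6-31G(d)//B3LYP-D3(BJ)/def2-SVP gives a barrier, counted from the reactant at its lowest located minimum, that is 3.3 kcal/mol lower, in electronic energy in the gas phase.

B: The second one?

A: With B3LYP-D3(BJ)/def2-SVP as the reference, B3LYP-D3(BJ)/def2-TZVP//B3LYP-D3(BJ)/def2-SVP moves the barrier, counted from the reactant at its lowest located minimum, by no more than 0.4 kcal/mol, in electronic energy in the gas phase: the two values count as about the same.

B: And the next functional, at both of its levels?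

A: From B3LYP-D3(BJ)/def2-SVP to M06-2X/6-31G(d)//B3LYP-D3(BJ)/def2-SVP the barrier, counted from the reactant at its lowest located minimum, moves by 0.0 kcal/mol: the two values count as about the same; both barriers are in electronic energy in the gas phase. For its second level, with B3LYP-D3(BJ)/def2-SVP as the reference, M06-2X/def2-TZVP//B3LYP-D3(BJ)/def2-SVP gives a barrier, counted from the reactant at its lowest located minimum, that is 2.6 kcal/mol higher, in electronic energy in the gas phase.

B: That leaves one level.

A: For that single point, with B3LYP-D3(BJ)/def2-SVP as the reference, ωB97X-D/6-311+G(d,p)//B3LYP-D3(BJ)/def2-SVP moves the barrier, counted from the reactant at its lowest located minimum, by no more than 0.3 kcal/mol, in electronic energy in the gas phase: the two values count as about the same.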